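Start with the groups around the reacting atoms, and keep the reaction as drawn in front of you: `COC[N+:5](=[CH2:6])[CH-:9][CH:7]=[C:1](C)[CH3:8]>>COC[N:5]([CH3:6])/[CH:9]=[CH:7]\[C:1](C)=[CH2:8]`. The step drawn here, read from left to right, is a [1,6] shift of hydrogen from a methyl group, cis to the dipole on the far carbon of the vinyl group, to the methylene end of a vinyl azomethine ylide, giving an N-methyl-1-aminodiene. What do you find at the receiving end? C6 is a methylene carbon, double-bonded to N5, and N5 carries the formal positive charge and a methoxymethyl group. N5 is also joined to C9, which bears one hydrogen and the formal negative charge. And at the giving end? You follow the chain from C9 to C7, which is double-bonded to C1. C1 carries two methyl groups, and one of them is C8, the carbon that holds H8. Which bonds change? H8-C8 breaks and H8-C6 forms. N5-C6 drops to a single bond, and so does C1-C7, while C7-C9 and C8-C1 each rise to a double bond. What do you have in the product? The formal charges are gone, C6 is a methyl group on N5, and C8 is a methylene end on C1. N5 and C1 stand cis on the new C7-C9 double bond. On geometries from B3LYP-D3(BJ)/def2-SVP throughout: electronic energies in the gas phase, with barriers from the reactant at its lowest located minimum. From B3LYP/def2-SVP to B3LYP-D3(BJ)/def2-SVP this step's barrier goes from 8.3 kcal/mol to 6.3 kcal/mol: by -2.0 kcal/mol. The moves of 127 steps computed alike in its class have the median -1.5 kcal/mol; eight of ten are found in the span from -2.2 kcal/mol to -0.2 kcal/mol: this step lies inside that span. For a next step of this class computed alike, add the class's median to its barrier at B3LYP/def2-SVP and allow 1.3 kcal/mol either way for the barrier at B3LYP-D3(BJ)/def2-SVP: it held in eight of ten or more of these steps. This step's own barriers, 8.3 kcal/mol at B3LYP/def2-SVP and 6.3 kcal/mol at B3LYP-D3(BJ)/def2-SVP, differ by 2.0 kcal/mol; the median puts the sum at 6.8 kcal/mol, a distance of 0.5 kcal/mol: within the allowance. This step belongs to the 127 steps counted.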